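`C[B:5](C)[CH2:4][C:3](c1ccccc1)=[O:8]`

Two methyl groups sit on the boron B5, a phenyl ring sits on the carbonyl carbon C3, and the methylene carbon C4 links the two: `C[B:5](C)[CH2:4][C:3](c1ccccc1)=[O:8]>>C[B:5](C)[O:8][C:3](c1ccccc1)=[CH2:4]`. As drawn, from left to right, this step is a 1,3-shift of boron from carbon to oxygen in an alpha-boryl ketone.

The reactant is a neutral molecule with no formal charge on any atom. B5 carries three bonds, all of them to carbon: the two methyl groups and C4. The drawing gives boron no bond to oxygen on this side of the arrow. C4 carries two hydrogens and is bonded to both B5 and C3. C3 has three neighbours: C4, a carbon of the phenyl ring, and O8, to which it is double-bonded. O8 is the carbonyl oxygen and is bonded to C3 alone. The reacting atoms make an open chain of four, B5, C4, C3 and O8, with boron at one end and oxygen at the other.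

Four bonds change. B5-O8 forms and B5-C4 breaks. C4-C3 rises to a double bond, and C3-O8 drops to a single bond. The methyl groups, the phenyl ring and the two hydrogens on C4 stay where they are drawn, and no atom is added or lost, so reactant and product are isomers. The product is a boron enolate: O8 now bears the dimethylboryl group, and C4 is a methylene end double-bonded to C3, which keeps its phenyl ring.

Both barriers are electronic energies in the gas phase, counted from the reactant at its lowest located minimum, on geometries from B3LYP-D3(BJ)/def2-SVP. +0.5 kcal/mol: by so much this step's barrier moves from M06-2X/def2-TZVP, 7.6 kcal/mol, to ωB97M-V/def2-TZVP, 8.1 kcal/mol. The 50 steps of its class computed alike show +0.5 kcal/mol in the median for that change, eight of ten between +0.1 kcal/mol and +1.0 kcal/mol: this step lies inside that span. The class's median move, +0.5 kcal/mol, is small: what counts on a next step of this class computed alike is the allowance: the barrier at M06-2X/def2-TZVP with the median added came within 0.5 kcal/mol of the barrier at ωB97M-V/def2-TZVP in eight of ten or more of these steps. For this step too the sum came within the allowance: 8.1 kcal/mol, 0.0 kcal/mol from its barrier at ωB97M-V/def2-TZVP; without the median added the miss is 0.5 kcal/mol; this step is one of the 50 steps counted.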